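The forecaster had before it the two drawn structures, the list of bonds that change, the level of theory and the medium. It had no geometry of the saddle point and no energy of any species. The reactant is `[H]/[O+:4]=[C-:2]/[C:7](=C)[C:1]1(C)CO1` and the product is `C=[C:7]=[C:2]([OH:4])[C:1]1(C)CO1`. As drawn, the reactant carries a formal positive charge on O4 and a formal negative charge on C2. C2 is bonded to C7, and C7 bears a terminal methylene group as well as C1. C1 is a member of the three-membered oxygen ring and also bears a methyl group. In the product C1 is bonded to C2, and C7 stands in the middle of two cumulated double bonds. Between the two pictures C1-C7 breaks and C1-C2 forms. The three reacting carbon atoms make up a ring of three atoms at the transition state.

The forecaster pictured the reactant as a singlet carbene whose vacant orbital on C2 receives a lone pair from O4. It reasoned that C1 would shift with its bonding pair toward that orbital. The forecaster argued that the donation from oxygen should fill the very orbital that the migrating bond has to attack, and that this should make the shift more costly than in a carbene lacking such support. Against this, the forecaster judged the migrating carbon to be a mobile group, and it expected the loss of the divalent carbon to make the step clearly favourable in energy. From these two opposing considerations the forecaster inferred its value for the barrier.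

On geometry, the forecaster pictured a bridged arrangement of three centres. It expected C1 to be closer to C7 than to C2 there, with the breaking bond stretched and the forming bond the longer of the two. The forecaster thought that the support of the carbene and a need to twist the hydroxy group out of conjugation should make the transition state central.

The calculated geometry comes before the energies. For the two bonds to the migrating carbon the calculation gives 1.93 Å for C1-C7 and 1.93 Å for C1-C2 at the transition state. For what follows on bonding, the charges are IAO charges and the bond orders are of Wiberg's kind, in the IAO basis, at B3LYP-D3(BJ)/def2-SVP on the data set's geometries. On the breaking bond, C1-C7 has made 54% of its change in bond order at the transition state; on the forming bond, C1-C2 has made 42% of its change in bond order. The calculation also gives a bond order of 1.12 for C2-O4 and a bond order of 1.52 for C2-C7. The migrating carbon carries 0.25 e on C1.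

For the energies, the level is B3LYP-D3/TZVP in the gas phase and the energies are given in electronic energy, unless something else is named; a barrier is counted from the reactant as the data set optimised it on its own. Bond orders and charges are ours, at B3LYP-D3(BJ)/def2-SVP on the geometries of the RGD1 data set; the energies are that set's own, at B3LYP-D3/TZVP; the set assigned the saddle point to this reaction with a trained classifier, and it reports no path followed from it at a DFT level. The data set lists this step in the opposite direction: the side told here as the reactant is the one that it lists as the product, and the barrier told here is counted from the data set's own energies of the saddle point and of that side. The calculation gives a 41.3 kcal/mol barrier in electronic energy at B3LYP-D3/TZVP in the gas phase (above the reactant as the data set optimised it on its own). Between the two sides it gives a -26.8 kcal/mol reaction energy in electronic energy at B3LYP-D3/TZVP in the gas phase (between the molecules of the two sides, each as the data set optimised it on its own). For the back reaction it gives a reverse barrier in electronic energy at B3LYP-D3/TZVP in the gas phase (above the product as the data set optimised it on its own) that comes to 68.1 kcal/mol.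

The verdicts can now be taken item by item. On the height of the barrier: the blind forecast of 20.0 kcal/mol for the barrier in electronic energy at B3LYP-D3/TZVP in the gas phase (above the reactant as the data set optimised it on its own) lies 21.3 kcal/mol under the calculated value. On the breaking bond: the blind forecast of 1.75 Å for C1-C7 at the transition state is 0.18 Å shorter than the calculated value. On the forming bond: the forecast of 1.95 Å for C1-C2 is 0.02 Å longer than the calculated value and counts as a hit. On the position of the transition state: the blind forecast that the transition state would be central holds: the transition state is central.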